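What could the forecaster see? It had the two structures, the bonds that change, the level, the medium and the questions asked, but it had none of the calculation's numbers. We put what it saw on the board: `C[Si](C)(C)[N:3]=[N+:6]=[N-:9].C=CC[CH:2]=[CH2:4]>>C=CC[C@@H:2]1[N:3]([Si](C)(C)C)[N:6]=[N:9][CH2:4]1`. The step drawn here, read from left to right, is a 1,3-dipolar cycloaddition of an azide to an alkene. Partner A is `C[Si](C)(C)[N:3]=[N+:6]=[N-:9]`, which bears N3, N6 and N9, and partner B is `C=CC[CH:2]=[CH2:4]`, which bears C2 and C4.

Let us read the drawing. N3 carries the trimethylsilyl group, N9 is the terminal nitrogen, and N6 stands between them. C2 carries the allyl chain, and C4 is the terminal methylene. Two bonds form, N3-C2 and N9-C4, so a ring of five atoms closes. N3-N6 drops to a single bond, and so does C2-C4.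

The forecaster mistook N9 for the more nucleophilic end of the azide, which is in fact the substituted nitrogen, N3. It reasoned that C4 would be the more electrophilic end of the alkene, which is probably mistaken, as the terminal carbon of such an alkene is usually the more nucleophilic end. It thought that the silyl group would make N3 less nucleophilic and would retard its bonding to the secondary carbon C2. The forecaster expected N3-C2 to be the longer of the two forming bonds, and it guessed a length for each.

Turning to the energy, we follow the same line of thought. The forecaster argued that an unactivated alkene should react slowly. It reasoned that bending the azide and pyramidalizing the alkene would cost real energy. It thought that neither partner would have a strongly polarized frontier orbital, and that the interaction should be weak. The forecaster expected the bringing together of two molecules to add a further cost in free energy. It guessed a barrier from these costs. The forecaster judged that the forming bonds would have lengths typical of the midpoint of bond formation. It concluded that the transition state would be central.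

Now we go to the optimised saddle point and take the new bonds one at a time. The structure has an N3-C2 distance of 2.12 Å at the transition state. The forecast of 2.30 Å for N3-C2 proved 0.18 Å too long. At the other end of the growing ring we find an N9-C4 distance of 2.10 Å. The forecast of 2.10 Å for N9-C4 proved exactly right, which counts as a hit. The closed ring has an N3-C2 distance of 1.47 Å at the product end of the path and an N9-C4 distance of 1.48 Å.

Next we want to place the saddle point on the path. Bond orders are Wiberg bond orders in the IAO basis, at B3LYP-D3(BJ)/def2-SVP. The two new links carry an N3-C2 bond order of 0.35 at the transition state and an N9-C4 bond order of 0.40. The old framework shows an N3-N6 bond order of 1.45, a C2-C4 bond order of 1.52 and an N6-N9 bond order of 2.06. The two forming bonds have made 38% of their change in bond order on average. The blind forecast that the transition state would be central does not hold: the saddle point is early. Along the path the bonds change in one stage.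

That leaves the energies. Here the level is ωB97M-V/def2-TZVP//B3LYP-D3(BJ)/def2-SVP in the gas phase, energies are told in free energy (low modes after Grimme, 1 atm) and a barrier is measured from the separated molecules, save where something else is named. We begin with the frontier orbitals of the two partners. The gap from the HOMO of partner A to the LUMO of partner B at B3LYP-D3(BJ)/def2-SVP, 6.9 eV, and the gap from the HOMO of partner B to the LUMO of partner A at B3LYP-D3(BJ)/def2-SVP, 7.0 eV, are about the same. Then we ask what each partner pays to reach its shape at the saddle point. The electronic distortion energy of partner B at B3LYP-D3(BJ)/def2-SVP in the gas phase, 8.0 kcal/mol, is smaller than that of partner A, 25.0 kcal/mol. What comes back from the contact between them? The 25.0 kcal/mol of electronic energy to distort partner A, the 8.0 kcal/mol of electronic energy to distort partner B and the electronic interaction energy of -16.7 kcal/mol between them add up to the barrier of 16.3 kcal/mol in electronic energy above the separated molecules at B3LYP-D3(BJ)/def2-SVP in the gas phase. The step as a whole has a reaction energy that comes to -7.6 kcal/mol between the separate, relaxed molecules of the two sides, in free energy (low modes after Grimme, 1 atm) at ωB97M-V/def2-TZVP//B3LYP-D3(BJ)/def2-SVP in the gas phase. The height of the saddle point remains, and the calculation gives a barrier that comes to 36.7 kcal/mol above the separated molecules, in free energy (low modes after Grimme, 1 atm) at ωB97M-V/def2-TZVP//B3LYP-D3(BJ)/def2-SVP in the gas phase. The blind forecast of 30.0 kcal/mol for the barrier in free energy (low modes after Grimme, 1 atm) above the separated molecules at ωB97M-V/def2-TZVP//B3LYP-D3(BJ)/def2-SVP in the gas phase proved 6.7 kcal/mol too low.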